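Notes to self on the fragmentation of `C[O:9][C:6](C)(C)[CH2:4][C:8]#N` into `C=C(C)C` and `COC#N`, forecast first, numbers second.

On seeing the structures, the forecaster thought of a four-center rearrangement. As drawn, the methoxy oxygen O9 sits on the tertiary carbon C6, which carries two methyl groups; C6 is joined to the methylene C4, and C4 bears the nitrile carbon C8. In this step O9-C8 forms. C4-C8 breaks, C6-O9 breaks, and C6-C4 rises to a double bond. The reacting atoms O9, C6, C4 and C8 close a ring of four atoms at the transition state.

The forecaster reasoned that a four-center exchange of this kind is electronically disfavored and should therefore cost a lot of energy. It reasoned that the two methyl groups on C6 would support positive charge there as the carbon-oxygen bond stretches. The cyano carbon was expected to take up the incoming oxygen, and the cyano group was expected to support negative charge on C4. The forecaster thought that this polarization would take something off the barrier, but that the climb should stay large with nothing around the molecule to support separated charge. For the geometry, the forecaster pictured the carbon-carbon bond to the cyano group as stretched clearly beyond a normal single bond. The new bond from oxygen was expected to be still long, since the forecaster thought the oxygen would have only partly arrived. With both of these bonds guessed to be midway, the forecaster concluded that the transition state would be central.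

Now the calculation, geometry first. For the new bond, the optimised saddle point has O9-C8 at 1.51 Å at the transition state, against O9-C8 at 1.29 Å at the product end of the path. The blind forecast of 1.95 Å for O9-C8 at the transition state was 0.44 Å too long. The bond to the cyano carbon starts with C4-C8 at 1.46 Å at the reactant end of the path and the saddle point shows C4-C8 at 1.61 Å at the transition state. On that distance: the forecast of 2.10 Å for C4-C8 was 0.49 Å too long. The third bond of the set, the one that releases the oxygen, goes from C6-O9 at 1.42 Å at the reactant end of the path to C6-O9 at 1.99 Å at the transition state.

Next question: how far has each bond come? A convention to remember: by bond order is meant the Wiberg bond order in the IAO basis, by charge the IAO charge, at B3LYP-D3(BJ)/def2-SVP. In these terms O9-C8 has covered 60% of the way to its product bond order at the transition state, and C6-O9 has covered 61% of the way to its product bond order. By contrast, C4-C8 has covered 25% of the way to its product bond order. For the sequence, along the path O9-C8 and C6-O9 change together, and along the path C4-C8 lags behind O9-C8. The computed structure also has a C6-C4 bond order of 1.12 at the transition state. Worth noting too that the path runs in one stage, with a synchronicity of 0.76 at the transition state. For the overall count, on average the three forming and breaking bonds stand at 49% of their change in bond order at the transition state. As to where the saddle point lies, the blind forecast that the transition state would be central holds: the transition state is central.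

Finally the energies, with the convention that the level is ωB97M-V/def2-TZVP//B3LYP-D3(BJ)/def2-SVP in the gas phase and the energies are given in electronic energy, unless something else is named; a barrier is counted from the minimum at the reactant end of the path. The products come out at a reaction energy of 29.4 kcal/mol in electronic energy between the minima at the two ends of the path at ωB97M-V/def2-TZVP//B3LYP-D3(BJ)/def2-SVP in the gas phase. The climb to the four-membered saddle point is a 76.0 kcal/mol barrier in electronic energy above the minimum at the reactant end of the path at ωB97M-V/def2-TZVP//B3LYP-D3(BJ)/def2-SVP in the gas phase. For my calibration list: the blind forecast of 58.0 kcal/mol for the barrier in electronic energy above the minimum at the reactant end of the path at ωB97M-V/def2-TZVP//B3LYP-D3(BJ)/def2-SVP in the gas phase was 18.0 kcal/mol too low.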